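`C[B:6](C)[O:2][CH:5]=[CH2:1].c1cc(C[CH:9]=[O:7])co1`

Three bonds are at stake, C1-C9 and B6-O7 to be made and O2-B6 to be broken, and their atoms carry these labels in the reaction as drawn: `C[B:6](C)[O:2][CH:5]=[CH2:1].c1cc(C[CH:9]=[O:7])co1>>C[B:6](C)[O:7][C@H:9](Cc1ccoc1)[CH2:1][CH:5]=[O:2]`. The step drawn here, read from left to right, is an aldol addition of a boron enolate to an aldehyde over a ring of six in which boron passes from the enolate's oxygen to the aldehyde's. The enolate, `[CH2:1]=[CH:5][O:2][B:6](C)C`, is a vinyl group whose oxygen O2 is bonded to boron B6, and B6 carries two methyl groups. C1 is the terminal methylene carbon of its carbon-carbon double bond, and C5 is the carbon bearing O2. The aldehyde, `[O:7]=[CH:9]Cc1ccoc1`, has its carbonyl group at C9 and O7. C9 bears one hydrogen and a methylene group, which is attached to a furan ring at a ring carbon that does not neighbour the ring oxygen. The product, `C[B:6](C)[O:7][C@@H:9]([CH2:1][CH:5]=[O:2])Cc1ccoc1`, is a single molecule. The new bond C1-C9 joins the methylene carbon of the enolate to the former aldehyde carbon, and the new bond B6-O7 places the dimethylboryl group on the former aldehyde oxygen. O2-B6 is lost. C1-C5 drops to a single bond, C5-O2 rises to a double bond, and O7-C9 drops to a single bond. C5 and O2 form an aldehyde group in the product, and C1 is the methylene group attached to it. C9 carries four different groups in the product and is drawn as a stereocentre of one configuration. In this class two molecules become one; both reaction energies are differences between the separate, relaxed molecules of the two sides, product side less reactant side; a single level serves throughout, B3LYP-D3(BJ)/def2-SVP in the gas phase, for geometries and harmonic frequencies too; free energies are for ideal gases at 298.15 K, each species at 1 atm; the entropy term of a correction is minus that temperature times the change of entropy, so a loss of entropy gives it a plus sign. For this step the calculation gives a reaction energy of -30.5 kcal/mol in electronic energy and of -13.6 kcal/mol in free energy: its correction is +16.9 kcal/mol. +14.1 kcal/mol is the entropy term by itself: two freely moving molecules have become one, which trades translation and rotation for vibration; zero-point energy and thermal enthalpy make up the other +2.8 kcal/mol of the correction. Leaving the class aside and counting all 30,148 computed steps in which two molecules become one, none larger than 28 non-hydrogen atoms, the corrections have +18.1 kcal/mol as their median, and four in five of them lie from +16.0 kcal/mol to +19.8 kcal/mol; a step of an unknown class can go by the rule by the count of molecules: add 18.1 kcal/mol to its electronic reaction energy, with a margin of 2.1 kcal/mol. That margin comes from the classes counted, most of them cycloadditions, and does not hold for every class: many steps that join two molecules add only about 15 kcal/mol. Counting this class alone, 70 steps give a median correction of +16.3 kcal/mol, four in five between +15.0 kcal/mol and +16.9 kcal/mol; the step told here stands at the upper end of that range. For a further step of the class: add 16.3 kcal/mol to its electronic reaction energy to obtain the one in free energy; margin 1.3 kcal/mol, and at least four in five of the counted corrections lie that near the median; the margins told here describe the correction's spread, not the reaction energy's accuracy. The rule by the count of molecules, worked on this step, gives -12.4 kcal/mol where the calculation has -13.6 kcal/mol: 1.2 kcal/mol apart, inside that rule's margin of 2.1 kcal/mol. By the class's rule the estimate is -30.5 kcal/mol plus 16.3 kcal/mol, or -14.2 kcal/mol: a gap of 0.6 kcal/mol to the computed -13.6 kcal/mol, inside that rule's margin of 1.3 kcal/mol; here the class's rule comes nearer.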